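Start with what sits on and next to the reacting atoms in the drawing: `CCC[C@H:7]([CH3:2])[N+:3](C)(C)[O-:8]>>CCC[CH:7]=[CH2:2].C[N:3](C)[OH:8]`. The step drawn here, read from left to right, is a Cope elimination. The reactant is an amine oxide. N3 carries a formal plus charge, two methyl groups and O8, which has the formal minus charge. C7, a stereocentre as drawn, bears N3, a hydrogen, a propyl chain and C2. C2 is a methyl carbon, with H2 as one of its three hydrogens. H2 passes from C2 to O8: H2-C2 breaks and H2-O8 forms. C7-N3 breaks in the same step. C2-C7 rises to a double bond. One product is the neutral alkene `[CH2:2]=[CH:7]CCC`, with C2 as its terminal methylene. The other is the neutral hydroxylamine `C[N:3](C)[OH:8]`, with O8 as its hydroxyl oxygen and N3 as its amine nitrogen. As its zero a barrier has the reactant at its lowest located minimum; barriers are told in electronic energy, at B3LYP-D3(BJ)/def2-SVP; the geometries are those optimised in the gas phase, and a solvent model enters by single-point energies on them. In a conductor-like polarizable continuum model of acetonitrile this step's barrier is 23.2 kcal/mol; in the SMD (solvation model based on density) continuum model of acetonitrile it is 21.5 kcal/mol; that makes a shift of -1.7 kcal/mol. With 64 steps of this class counted, the shifts centre on a median of -1.2 kcal/mol, with eight of ten inside -1.6 kcal/mol to -0.8 kcal/mol; this step is one of the counted; it lies below that span. Turning to a further step of this class, the class's rule gives that step's barrier in the SMD model of acetonitrile as the one in the conductor-like model of acetonitrile less 1.2 kcal/mol, the margin being 0.4 kcal/mol (so far does the span reach from its median); such a margin leaves each model's own error aside. This step's barrier by the rule is 23.2 kcal/mol less 1.2 kcal/mol, which is 22.0 kcal/mol; the barrier computed in the SMD model of acetonitrile is 21.5 kcal/mol, so that 0.5 kcal/mol lies between the two, outside the margin; without the 1.2 kcal/mol of the rule the gap is 1.7 kcal/mol. On the same geometries the more reliable ωB97M-V/def2-TZVP puts this step's gas-phase barrier 9.1 kcal/mol higher than B3LYP-D3(BJ)/def2-SVP does.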